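Take the drawing as your starting point, and look at the groups on the reacting atoms: `CC(C)/[C:10](=[CH:7]/[CH-:3][N+:2]#[C:6]C)[CH3:1]>>CC(C)[C:10](/[CH:7]=[CH:3]\[N:2]=[CH:6]\C)=[CH2:1]`. As drawn, from left to right, this step is a [1,6] shift of hydrogen from a methyl group, cis to the dipole on the far carbon of the vinyl group, to the nitrile carbon of a C-vinyl nitrile ylide, giving a 2-azatriene. What do you see at the two ends of the chain? In the ylide `C[C:6]#[N+:2][CH-:3]/[CH:7]=[C:10](\[CH3:1])C(C)C`, C1 is a methyl carbon on C10, and C10 also carries an isopropyl group. At the far end, C6 carries a methyl group and is joined to N2 by a triple bond. Where do the formal charges stand? N2 bears the plus and C3 the minus. The other side is the azatriene `[CH2:1]=[C:10](/[CH:7]=[CH:3]\[N:2]=[CH:6]\C)C(C)C`, and you will find no formal charge on any of its atoms. Which bonds are new, and which are gone? H1-C6 forms and H1-C1 breaks, with six atoms in the chain that runs from C1 through C10, C7, C3 and N2 to C6. C1-C10 rises to a double bond, and C1 becomes a methylene end. C7-C3 rises to a double bond. C10-C7 drops to a single bond. The carbon-nitrogen triple bond of the ylide is a double bond in the azatriene, and the former H1 now sits on C6 beside its methyl group. Drawn as a double bond, C7-C3 has C10 and N2 cis, and across the carbon-nitrogen double bond H1 is cis to C3. In this class one molecule becomes another; both reaction energies are differences between the reactant and the product, each at its lowest located minimum, product side less reactant side; the geometries, the harmonic frequencies and the energies all come from one level, B3LYP-D3(BJ)/def2-SVP in the gas phase; each species counts as an ideal gas at 1 atm, 298.15 K; what is called the entropy term is minus the temperature times the change of entropy: plus where entropy is lost, minus where it is gained. This step has an electronic reaction energy of -22.5 kcal/mol; in free energy it stands at -20.0 kcal/mol: a correction of +2.5 kcal/mol. By itself the entropy term is +1.9 kcal/mol: no molecule is gained or lost, so almost none of the free motion becomes vibration, or vibration free motion; what is left of the correction, +0.6 kcal/mol, is zero-point energy and thermal enthalpy. Over 17,607 computed steps of every class in which one molecule becomes another (up to 26 non-hydrogen atoms), the median correction is +0.1 kcal/mol, four in five from -1.6 kcal/mol to +3.1 kcal/mol; so the rule by the count of molecules reads, for a step of no known class: its electronic reaction energy unchanged, with 3.0 kcal/mol as the margin. In this class by itself 166 steps are counted: a median correction of +2.2 kcal/mol, with four in five from +1.3 kcal/mol to +3.2 kcal/mol; this step's own correction lies inside that range. On a further step of the class the estimate of the reaction energy in free energy is its electronic reaction energy plus 2.2 kcal/mol, with a margin of 1.0 kcal/mol, that range's farthest reach from its median, which covers at least four in five of the counted steps; such a margin covers the correction alone and says nothing of how accurate either reaction energy is. Here the rule by the count of molecules leaves -22.5 kcal/mol as it stands, and the calculation gives -20.0 kcal/mol: a gap of 2.5 kcal/mol, inside that rule's margin of 3.0 kcal/mol. The class's rule, worked likewise: -22.5 kcal/mol plus 2.2 kcal/mol gives -20.3 kcal/mol, and that lies 0.3 kcal/mol from the computed -20.0 kcal/mol, inside the class's margin of 1.0 kcal/mol; on this step the class's rule is the closer of the two.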